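The bonds to be made and broken can be read from the labels of the reaction `[NH:9]=[CH2:4].C#[C:5][CH:7](C)[NH2:8]>>[H]/[N:8]=[CH:7]\C.C#[C:5][CH2:4][NH2:9]`. What changes in this step is this: a carbon-carbon bond forms, a hydrogen-nitrogen bond forms, a carbon-carbon bond breaks, a hydrogen-nitrogen bond breaks, a carbon-nitrogen single bond becomes a double bond and a carbon-nitrogen double bond becomes a single bond; the class of this step holds steps that start from two molecules, taken from a public data set and computed anew, that share one pattern of such changes with it. The sorting looks at the changing bonds and at which of them share an atom, at nothing beyond in the molecules; the members hold up to 10 non-hydrogen atoms. C4-C5 and N9-H8 are the two bonds to be made, C5-C7 and H8-N8 the two to be broken. One molecule, `[CH2:4]=[NH:9]`, is methanimine: C4 is a methylene end, doubly bonded to N9, and N9 bears one hydrogen. The other, `C#[C:5][CH:7](C)[NH2:8]`, is an amine whose C7 bears a methyl group, one hydrogen, the amino nitrogen N8 and an ethynyl group attached through C5. N8 bears two hydrogens, and H8 is one of them. C5 is the inner carbon of the ethynyl group, triple-bonded to a terminal carbon with one hydrogen. C7-N8 rises to a double bond, and C4-N9 drops to a single bond. At the saddle point the reacting atoms form a ring of six atoms: C4, C5, C7, N8, H8 and N9. New in ethanimine, `[H]/[N:8]=[CH:7]\C`, is the C7-N8 double bond, with C7 bearing the methyl group and one hydrogen and N8 one hydrogen. New in `C#[C:5][CH2:4][NH2:9]` are C4-C5 and N9-H8: C4 now bears the ethynyl group, two hydrogens and N9, and N9 bears two hydrogens. B3LYP-D3(BJ)/def2-SVP, gas phase, for energies, geometries and harmonic frequencies alike; in this class two molecules meet at the saddle point, and both barriers count from the separated molecules. The energy that vibrations keep at absolute zero, the zero-point energy, differs between starting point and saddle point: that difference is added to the electronic barrier. A correction of -1.5 kcal/mol leads from this step's barrier of 38.9 kcal/mol in electronic energy to 37.4 kcal/mol with zero-point energy. 91 steps of the class are counted: their median correction is -1.6 kcal/mol, and four of five run from -3.0 kcal/mol to -0.1 kcal/mol; this step's correction lies inside that range. With only the electronic barrier of a further step in hand: take off 1.6 kcal/mol, keep 1.5 kcal/mol as margin; at least four of five counted steps lay inside. Here: 37.3 kcal/mol with the median correction, 37.4 kcal/mol by the calculation: 0.1 kcal/mol apart, inside the margin. On the same geometries the more reliable ωB97M-V/def2-TZVP gives this step an electronic barrier of 53.3 kcal/mol.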